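Question: for the step `c1(ccc(cc1-c1c2[n:9]nc(c(c2ccc1)N)C(NCCC)=O)C)C.[Cl:8][CH2:1]C(=O)NC>>N(C)C([CH2:1][n+:9]1c2c(cccc2-c2c(C)ccc(C)c2)c(c(C(=O)NCCC)n1)N)=O.[Cl-:8]`, which bonds change, what does the transition state look like, and how large is the barrier?

In the chloroacetamide, C1 is a methylene carbon that carries Cl8 and the carbonyl carbon of the amide group. N9 is a ring nitrogen of the substrate, bonded to the second ring nitrogen and to a ring-fusion carbon. That fusion carbon has as its neighbour the ring carbon bearing an aryl group with two methyl groups. The second ring nitrogen is bonded to the carbon bearing the propylamide group, and the amino group stands on the carbon next to that one. In the product, N9 carries the methylene group and a formal positive charge, and chloride is a separate ion. N9-C1 forms and C1-Cl8 breaks. In kind, the step is a displacement of halide from an alkyl halide by a pyridine-type nitrogen.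

Throughout, Wiberg bond orders and charges were computed with GFN2-xTB. How long are the two bonds at the saddle point, what are their bond orders, and which partner gives up charge?

The optimised structures show C1-Cl8 at 1.78 Å at the reactant end and an N9-C1 distance of 1.47 Å at the path's end. The forming and breaking bonds appear with N9-C1 measuring 1.92 Å and C1-Cl8 at 2.45 Å at the saddle point. The same two bonds carry a bond order of 0.46 for N9-C1 and a bond order of 0.37 for C1-Cl8. The substrate has given up charge at the saddle point, and the chloroacetamide has taken up charge at the transition state.

Now the height of the barrier. As for energies, barriers start from the complex of the two partners, as gas-phase free energy (low modes after Grimme, 1 atm and 298 K), save where noted. The origin of geometries and energies is a neural network potential, OrbMol v2. This step has a 38.4 kcal/mol barrier. The barrier rests on a single starting conformer. The potential approximates ωB97M-V in def2-TZVPD.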